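`C1C[N+:6]([O-:1])=[CH:8]C1.c1coc([C:2]#[CH:7])n1`

The ring of atoms in which the bonds change holds five atoms, O1, N6, C8, C7 and C2, in the reaction `C1C[N+:6]([O-:1])=[CH:8]C1.c1coc([C:2]#[CH:7])n1>>c1coc([C:2]2=[CH:7][C@H:8]3CCC[N:6]3[O:1]2)n1`. Three of them belong to the first molecule, a cyclic nitrone: N6 carries a formal positive charge, bears O1 with a formal negative charge, and is joined by a double bond to C8. N6 and C8 are also members of a five-atom ring closed by three methylene groups, and C8 bears one hydrogen. The other two belong to the second molecule, a terminal alkyne: C7 bears a hydrogen, and C2 bears an oxazole ring, attached through the ring carbon that stands between its oxygen and its nitrogen. Two bonds form, C8-C7 and O1-C2, and none breaks as drawn. C8-N6 drops to a single bond, and C7-C2 drops from a triple to a double bond. The product holds a new five-atom ring, in which C8 is a stereocentre bearing one hydrogen, and N6 and O1 carry no formal charge.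

55 reactions that we have computed ourselves make up a card (the numbers of one class's reactions, counted together) of this reaction's class: each is, as drawn, a 1,3-dipolar cycloaddition of a nitrone to an alkyne; they all pair a nitrone with a terminal alkyne; for each the path counted is the one that bonds the substituted carbon of the alkyne to the oxygen end of the dipole. Electronic energies throughout, at ωB97M-V/def2-TZVP//B3LYP-D3(BJ)/def2-SVP in the gas phase; barriers are measured from the separated molecules. The card's barriers have a median of 10.6 kcal/mol; eight of ten lie between 8.0 kcal/mol and 12.7 kcal/mol. With each member left out in turn, the median of the others misses its barrier by 1.5 kcal/mol on the mean and comes within two kcal/mol for 67% of them. The estimate for this reaction is 10.5 kcal/mol: the median of the members beside it. This reaction's calculated barrier is 11.8 kcal/mol. Of the card's barriers eight in ten fill a range, and this one lies inside it. The estimate stands 1.3 kcal/mol too low, which is about as large as the 1.5 kcal/mol that the card errs by on the mean. At the saddle point, in eight of ten of the card's reactions C8-C7 measures between 2.13 Å and 2.20 Å; the card's estimate is 2.16 Å, the calculated length 2.06 Å; in eight of ten of the card's reactions O1-C2 measures between 2.07 Å and 2.24 Å; the card's estimate is 2.16 Å, the calculated length 2.30 Å.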